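What actually happens along the path when these two molecules react: `CC(C)[N:6]=[N+:8]=[N-:1].C/[CH:2]=[CH:4]\[N+](=O)[O-]>>CC(C)[N:6]1[N:8]=[N:1][C@H:4]([N+](=O)[O-])[C@@H:2]1C`?

That is a good question to take slowly, and the place to begin is the reactant end, with the two molecules as drawn, `CC(C)[N:6]=[N+:8]=[N-:1]` and `C/[CH:2]=[CH:4]\[N+](=O)[O-]`. Take the azide. It is a chain of three nitrogens: N6 carries the isopropyl group and is joined to N8, and N8 is joined to N1, the terminal atom. N8 bears a formal positive charge and N1 a formal negative one. Now the alkene. C2 carries a methyl group, C4 carries the nitro group, and C2-C4 is the double bond.

As drawn, from left to right, this step is a 1,3-dipolar cycloaddition of an azide to an alkene.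

Read the other side of the drawing with the labels in hand. N6 is bonded to C2, N1 is bonded to C4, and the five atoms N6, N8, N1, C4 and C2 make up a ring. So two bonds form: N6-C2 and N1-C4. C2-C4 drops to a single bond, and N6-N8 drops to a single bond as well. The two ends of the azide chain are the atoms that gain a new partner, and the middle atom N8 gains none. The isopropyl group stays on N6, the nitro group stays on C4, and the methyl group stays on C2. Nothing leaves: every atom of the two molecules ends up in the one ring compound.

Two conventions come next, so that the numbers mean something to you. Energies are given in electronic energy at B3LYP-D3(BJ)/def2-SVP in the gas phase, unless something else is named, and a barrier is counted from the complex of the two partners. Bond orders are Wiberg bond orders in the IAO basis.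

Now the atoms to watch are N6 with C2 and N1 with C4. On the climb, at 25% of the stretch of the path in which the bonds change the electronic energy at B3LYP-D3(BJ)/def2-SVP in the gas phase is 13.5 kcal/mol above the complex of the two partners, with N6-C2 at 2.29 Å (bond order 0.16), N1-C4 at 2.45 Å (0.11).

Where does the transition state lie?

47% of the stretch of the path in which the bonds change lies before the transition state.

And judged by the two forming bonds, how early or late is it?

Early or late is judged here by the bond orders: on average the two forming bonds have come 37% of their way at the transition state (early under 40%, late over 60%), which makes it early; the place on the way, in per cent of the stretch, is a second measure.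

How high is that transition state? The calculation finds an 18.1 kcal/mol barrier at B3LYP-D3(BJ)/def2-SVP in the gas phase, in electronic energy, above the complex of the two partners. Beside it stands a 21.0 kcal/mol barrier at ωB97M-V/def2-TZVP//B3LYP-D3(BJ)/def2-SVP in the gas phase, in electronic energy, above the complex of the two partners. Along the path the bonds change in one stage.

Look again at N6-C2 and N1-C4: at 100% of the stretch of the path in which the bonds change the electronic energy at B3LYP-D3(BJ)/def2-SVP in the gas phase is 12.5 kcal/mol below the complex of the two partners, with N6-C2 at 1.53 Å (bond order 0.92), N1-C4 at 1.55 Å (0.95). The point at 100% of that stretch is not the path's end: its energy stands 6.9 kcal/mol above the minimum at the product end of the path. The step has a -19.4 kcal/mol reaction energy at B3LYP-D3(BJ)/def2-SVP in the gas phase, in electronic energy, between the minima at the two ends of the path.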